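Could you walk me through this step and tell me what to allow for in the barrier of a next step of its class?

Gladly, and we start from the drawing, whose labels mark the atoms that react: `O=c1o[c:8](-c2ccccc2)[cH:3][cH:9][cH:5]1.C[C:2]#[CH:6]>>C[C:2]1=[CH:6][C@H:5]2C(=O)O[C@:8]1(c1ccccc1)[CH:3]=[CH:9]2`. The step drawn here, read from left to right, is a Diels-Alder reaction of a 2-pyrone with an alkyne.

Look at what sits on those atoms. The pyrone is a six-membered ring holding one oxygen atom. C8 carries the phenyl group and is bonded directly to the ring oxygen, so it bears no hydrogen. C5 bears a hydrogen and is bonded to the carbonyl carbon of the ester group. Between these two ends lie C3 and C9, each bearing a hydrogen. The alkyne is propyne: C2 carries the methyl group and C6 carries a hydrogen.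

Now the bonds. Draw the pyrone with localised double bonds, and C3-C8 and C5-C9 are double while C9-C3 is single. Two bonds form: C5-C6 joins the pyrone's hydrogen-bearing end to the hydrogen-bearing end of the alkyne, and C8-C2 joins the phenyl-bearing carbon to the methyl-bearing carbon. C3-C8 drops to a single bond, and so does C5-C9. C9-C3 rises to a double bond. The triple bond C6-C2 becomes a double bond. No bond breaks in this step as drawn.

The product, `C[C:2]1=[CH:6][C@@H:5]2[CH:9]=[CH:3][C@@:8]1(c1ccccc1)OC2=O`, is a bridged bicycle. C5 and C8 are now its bridgeheads, linked by three bridges: the double bond C6-C2, the double bond C3-C9 and the ester group. C5 still bears its hydrogen, C8 its phenyl group and the ring oxygen, C2 its methyl group and C6 its hydrogen.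

On geometries from B3LYP-D3(BJ)/def2-SVP throughout: electronic energies in the gas phase, with barriers from the separated molecules. +3.6 kcal/mol: by so much this step's barrier moves from B3LYP-D3(BJ)/def2-SVP, 20.2 kcal/mol, to B3LYP-D3(BJ)/def2-TZVP, 23.8 kcal/mol. Of its class 77 steps are computed alike: for them that move has a median of +3.7 kcal/mol, and eight of ten lie between +3.1 kcal/mol and +4.6 kcal/mol: this step lies inside that span. What to allow for on a next step of this class computed alike: 0.9 kcal/mol around the barrier at B3LYP-D3(BJ)/def2-SVP with the class's median added, as in eight of ten or more of these steps. On this step itself 20.2 kcal/mol with the median added gives 23.9 kcal/mol, 0.1 kcal/mol from the 23.8 kcal/mol at B3LYP-D3(BJ)/def2-TZVP: within that allowance; taken as it is, the barrier at B3LYP-D3(BJ)/def2-SVP misses that at B3LYP-D3(BJ)/def2-TZVP by 3.6 kcal/mol; this step is itself among the 77 steps counted.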